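Student: In `CC(C)(C)C[C:8]#[CH:5].C[BH:7]C>>CC(C)(C)C/[CH:8]=[CH:5]/[B:7](C)C`, which way do the electrons run, and how hard is this step?

Tutor: Let us begin with the frontier orbitals of the two molecules. Partner A is `[CH:5]#[C:8]CC(C)(C)C`, which bears C5 and C8, and partner B is `C[BH:7]C`, which bears H7 and B7. The calculation places the HOMO of partner A at -7.3 eV at B3LYP-D3(BJ)/def2-SVP and the LUMO of partner A at 0.9 eV at B3LYP-D3(BJ)/def2-SVP. Partner B has the HOMO of partner B at -8.3 eV at B3LYP-D3(BJ)/def2-SVP and the LUMO of partner B at -0.7 eV at B3LYP-D3(BJ)/def2-SVP. Which pairing of a filled orbital with an empty one has the narrower gap? The gap from the HOMO of partner B to the LUMO of partner A at B3LYP-D3(BJ)/def2-SVP, 9.3 eV, is larger than the gap from the HOMO of partner A to the LUMO of partner B at B3LYP-D3(BJ)/def2-SVP, 6.6 eV.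

Now look at the drawing. As drawn, from left to right, this step is a hydroboration of an alkyne by a free monomeric borane, boron and hydrogen adding to one side over four centres. C5 is the end carbon of the alkyne and carries a hydrogen. C8 is the inner alkyne carbon, and it carries a methylene group attached to a tert-butyl group. B7 carries two methyl groups and H7. Two bonds form, C5-B7 and C8-H7, and one bond breaks, B7-H7. C5-C8 is drawn triple in partner A and double in the product.

That leaves several open questions. Do these changes come in separate stages? How far has each bond come at the saddle point? Which partner gives up charge, and what does it cost to bend each one into shape?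

Take the stages to begin with: along the path the bonds change in one stage. The saddle point, with a single imaginary frequency of 354i cm-1, has lengths of 1.75 Å for C5-B7 and 1.82 Å for C8-H7 and 1.25 Å for B7-H7 at the transition state. For comparison, the ends of the path have a B7-H7 distance of 1.21 Å at the reactant end of the path, a C5-B7 distance of 1.56 Å at the product end of the path and a C8-H7 distance of 1.10 Å.

How far has each bond travelled at that saddle point? Here the bond orders are of Wiberg's kind, in the IAO basis and the charges are IAO charges, at B3LYP-D3(BJ)/def2-SVP. C5-B7 stands at 52% of its change in bond order at the transition state, C8-H7 stands at 14% of its change in bond order, and B7-H7 stands at 22% of its change in bond order. Put as a direct comparison, at the transition state, C8-H7 is less advanced than C5-B7, and C5-B7 is further along than B7-H7 at the transition state. On average the three forming and breaking bonds stand at 30% of their change in bond order at the transition state, and the transition state is early.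

Now to your question about the electrons. Partner A has given up 0.24 e of charge at the transition state, and partner B has taken up 0.24 e of charge at the transition state. On the boron atom B7, the calculation has 0.21 e on B7 at the reactant end of the path and 0.03 e on B7 at the transition state.

Next come the energies. What follows is electronic energy at ωB97X-D/def2-SVP on geometries from B3LYP-D3(BJ)/def2-SVP in the gas phase, with each barrier counted from the complex of the two partners, wherever nothing else is named. What does the bending cost for each partner? The electronic distortion energy of partner A at B3LYP-D3(BJ)/def2-SVP in the gas phase, 7.9 kcal/mol, is smaller than that of partner B, 21.0 kcal/mol. Against that bending stands an electronic interaction energy of -28.2 kcal/mol between the two distorted partners at the transition state at B3LYP-D3(BJ)/def2-SVP in the gas phase.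

So how high is the pass? The calculation gives a barrier of 4.3 kcal/mol at ωB97X-D/def2-SVP//B3LYP-D3(BJ)/def2-SVP in the gas phase, in electronic energy, above the complex of the two partners. And where does the step end? Its end point lies at a -49.3 kcal/mol reaction energy at ωB97X-D/def2-SVP//B3LYP-D3(BJ)/def2-SVP in the gas phase, in electronic energy, between the minima at the two ends of the path.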